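Question: for the cycloaddition `Cl/[CH:8]=[CH:1]/[CH:7]=[CH2:2].O=C/[CH:4]=[CH:3]/Cl>>O=C[C@@H:4]1[CH2:2][CH:7]=[CH:1][C@@H:8](Cl)[C@H:3]1Cl`, how far does the computed barrier differ among the levels applied to one set of optimised structures?

Answer. Start with the groups as drawn. In `Cl/[CH:8]=[CH:1]/[CH:7]=[CH2:2]` a chlorine sits on C8, the substituted terminus of the four-carbon chain C8, C1, C7, C2, while C2 is an unsubstituted methylene end. In `O=C/[CH:4]=[CH:3]/Cl` the aldehyde group is attached to C4 and a chlorine to C3. To reach `O=C[C@@H:4]1[CH2:2][CH:7]=[CH:1][C@@H:8](Cl)[C@H:3]1Cl`, C2-C4 forms and C8-C3 forms. C2-C7, C1-C8 and C4-C3 each drop to a single bond, and C7-C1 rises to a double bond. The product is a cyclohexene in which the two chlorine-bearing carbons C8 and C3 are neighbours and the aldehyde-bearing C4 stands next to the methylene carbon C2. At the saddle point the reacting atoms form a ring of six atoms, the diene part is s-cis, and the approach is exo.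

The saddle point and the minima on both sides were optimised at B3LYP-D3(BJ)/def2-SVP in the gas phase; all other levels are single points on those structures. On the convention for energies: unless something else is named, an energy here is an electronic energy at B3LYP-D3(BJ)/def2-SVP in the gas phase, and a barrier is counted from the separated molecules.

What does each other level do to the barrier, and what does the dispersion term contribute? Begin with the dispersion term: at B3LYP-D3(BJ)/def2-SVP, in electronic energy, the D3(BJ) dispersion term lowers the barrier, counted from the separated molecules, by 11.5 kcal/mol. Next, keeping the name of the method and exchanging the basis set: set against B3LYP-D3(BJ)/def2-SVP, B3LYP-D3(BJ)/6-31G(d)//B3LYP-D3(BJ)/def2-SVP moves the barrier, counted from the separated molecules, by 0.0 kcal/mol, which counts as about the same, both in electronic energy in the gas phase. Turning to the two levels of the next family, the one with the same exchanged basis set comes ahead: set against B3LYP-D3(BJ)/def2-SVP, M06-2X/6-31G(d)//B3LYP-D3(BJ)/def2-SVP raises the barrier, counted from the separated molecules, by 2.2 kcal/mol, both in electronic energy in the gas phase. For its companion with the extended basis set, set against B3LYP-D3(BJ)/def2-SVP, M06-2X/6-311+G(d,p)//B3LYP-D3(BJ)/def2-SVP raises the barrier, counted from the separated molecules, by 3.1 kcal/mol, both in electronic energy in the gas phase. For the remaining level, set against B3LYP-D3(BJ)/def2-SVP, PBE0-D3(BJ)/def2-SVP//B3LYP-D3(BJ)/def2-SVP lowers the barrier, counted from the separated molecules, by 1.8 kcal/mol, both in electronic energy in the gas phase.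

How high, then, is the barrier itself at each level? In the calculation, keeping the structures of the saddle point and of the minima on both sides as B3LYP-D3(BJ)/def2-SVP gave them, the barrier in electronic energy above the separated molecules in the gas phase is 11.9 kcal/mol at B3LYP-D3(BJ)/def2-SVP, 23.5 kcal/mol at B3LYP/def2-SVP, 11.9 kcal/mol at B3LYP-D3(BJ)/6-31G(d), 15.1 kcal/mol at M06-2X/6-311+G(d,p), 14.2 kcal/mol at M06-2X/6-31G(d) and 10.2 kcal/mol at PBE0-D3(BJ)/def2-SVP.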